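Study note, ketene and alkyne: `C[C:3](C)=[C:1]=O.C[C:8]#[CH:4]>>C[C:3]1(C)[C:1](=O)[CH:4]=[C:8]1C`.

Start with the left-hand molecule. C3 carries two methyl groups and no hydrogen, and a double bond joins it to C1. C1 has a second double bond, to the oxygen, and nothing else on it, so the two double bonds meet at C1. Now the right-hand molecule, propyne. C8 carries the one methyl group, C4 carries the one hydrogen, and a triple bond joins the two. So each molecule brings a pair of neighbouring carbons, C3 and C1 from one, C4 and C8 from the other.

On the right of the arrow those four carbons stand in one ring. Walk around it: C3 to C1, C1 to C4, C4 to C8, C8 back to C3. That makes a four-membered ring with the oxygen on C1, a cyclobutenone. Two bonds exist there that neither starting molecule has: C3-C8 forms and C1-C4 forms.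

The orientation can be read straight off the labels. C1, the carbon with the oxygen, ends up bonded to C4, the alkyne end with the hydrogen. C3, with its two methyl groups, ends up bonded to C8, the alkyne end with the methyl group. The three methyl groups therefore stand on two neighbouring ring carbons, C3 and C8, and the ring hydrogen stands on C4, next to the carbonyl carbon. C3 ends with four carbon neighbours and no double bond. C1 keeps its double bond to the oxygen. Every atom of both molecules is in the product, and no hydrogen changes its carbon.

How high is the barrier for this ring closure?

Energies are electronic, at B3LYP-D3(BJ)/def2-SVP; the barrier is counted from the complex of the two partners; each number in a solvent rests on single points at the gas-phase geometries and is set against the gas phase; 0.5 kcal/mol or less counts as about the same.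

For this ring closure the calculation finds a barrier of 23.8 kcal/mol in the gas phase.

Acetonitrile lowers the barrier by 3.9 kcal/mol in the conductor-like model and lowers it by 4.3 kcal/mol in SMD.

Toluene lowers the barrier by 2.0 kcal/mol in the conductor-like model and lowers it by 2.8 kcal/mol in SMD.

Of the two solvents in the conductor-like model, acetonitrile gives the lower barrier, by 1.9 kcal/mol.

Charges are IAO charges.

The labelled atoms are C1 and C3 of the ketene and C4 and C8 of the alkyne, where C3-C8 and C1-C4 form, C3-C1 drops to a single bond and C4-C8 goes from triple to double as drawn.

At the transition state the labelled atoms bear 0.18 e less charge, signs aside, than at the reactant end of the path.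

Of every 100 steps computed alike whose labelled atoms bear over 0.10 e less charge, signs aside, at the transition state, acetonitrile in the conductor-like model lowers the barrier in 31, leaves it about the same in 35 and raises it in 34: this step is one of the 31 with the lower barrier; in SMD acetonitrile lowers this step's barrier.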